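`C/[N:6]=[N+:4](\C)[N-:1]c1ccccc1.FC(F)(F)[C:7]#[CH:2]>>C[N:6]1[N:4](C)[N:1](c2ccccc2)[CH:2]=[C:7]1C(F)(F)F`

`CN(C)C(=O)[N-:1]/[N+:4](C)=[N:6]/C.FC(F)(F)[C:7]#[CH:2]>>CN(C)C(=O)[N:1]1[N:4](C)[N:6](C)[C:7](C(F)(F)F)=[CH:2]1`

Taken from left to right as drawn, the one reaction is a 1,3-dipolar cycloaddition of an azimine to an alkyne and so is the other.

Same in the phenyl member and the dimethylcarbamoyl member: the alkyne on the left, with C2 carrying its hydrogen, C7 carrying the trifluoromethyl group, and a triple bond between them. Also the same: the three-nitrogen chain of the other left-hand molecule, N6, N4, N1. N6 and N4 each carry a methyl group and are joined by a double bond; N4 has a formal plus charge and N1 a formal minus charge.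

The right-hand side of each member is one molecule, with a five-membered ring made of N1, N4, N6, C7 and C2. Two bonds are new there: N6-C7 and N1-C2. N6-N4 drops to a single bond. C7-C2 is a double bond on this side. The formal charges on N4 and N1 are gone.

The one group that changes is the one on N1. In the phenyl member it is a phenyl ring, bonded through a ring carbon. In the dimethylcarbamoyl member it is a dimethylcarbamoyl group, bonded through its carbonyl carbon. On the left, this group sits directly on the charged chain end. On the right, it sits on the same atom, now a ring atom, so it stands on an atom of the new bond N1-C2. N6-C7 is further off: in the ring, N4 stands between N1 and N6, and C2 stands between N1 and C7.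

Lower means more negative or less positive, and a lower member is named only where the two differ by more than 1.0 kcal/mol; only the medium changes; the reaction energies stay electronic and at B3LYP-D3(BJ)/def2-SVP; the four numbers rest on the structures optimised in the gas phase; right-hand side less left-hand side, taken between the separate, relaxed molecules of the two sides: that is either member's reaction energy.

In the gas phase the reaction energy of the phenyl member is -63.7 kcal/mol and that of the dimethylcarbamoyl member -64.8 kcal/mol: a difference of 1.1 kcal/mol, and the dimethylcarbamoyl member lies lower.

In a conductor-like polarizable continuum model of toluene, -61.3 kcal/mol is computed as the reaction energy of the phenyl member, -62.3 kcal/mol as that of the dimethylcarbamoyl member; with a difference of 1.0 kcal/mol no lower member is named.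

On paper, the dimethylcarbamoyl member's reaction forwards and the phenyl member's backwards add up to an exchange, whose energy is the dimethylcarbamoyl member's reaction energy less the phenyl member's.

Between the gas phase and the conductor-like model of toluene the shifts in reaction energy are +2.4 kcal/mol for the phenyl member, +2.5 kcal/mol for the dimethylcarbamoyl member; that takes the difference from -1.1 kcal/mol to -1.0 kcal/mol: a change of 0.1 kcal/mol.

Within the class (570 counted pairs from 377 reactions), by size, reaction energies shift by 3.7 kcal/mol in the median and differences change by 0.8 kcal/mol; eight in ten differences change by no more than 1.7 kcal/mol; of 447 pairs with a lower member in the gas phase, that member is still the lower in the conductor-like model of toluene in 423, the other one in none, and the call is too close in 24; that count includes this pair.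

Given a further pair from this class, the difference in the gas phase is kept as the estimate in the conductor-like model of toluene, with 1.7 kcal/mol either way covering eight cases out of ten; the lower member stays the lower in 423 of 447 pairs that can be ranked; for a single reaction energy the median shift is 3.7 kcal/mol, two times the difference's 0.8 kcal/mol or more; the counts compare one setting with the other and give no verdict on the continuum model.

In this pair the difference changes by 0.1 kcal/mol, within the rule's 1.7 kcal/mol; the ranking that can be given in the gas phase, with the dimethylcarbamoyl member lower, is too close to call in the conductor-like model of toluene.

How often such an estimate holds was counted on some computed cases of the class; for further cases it may hold less often.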